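The bonds to be made and broken in this step can be read from the labels of `CCCC1C[O:1][CH2:3]1>>CCC[C@H]1C[O+:1]=[C-:3]1.[H][H]`: H3a-H3b forms, C3-H3a and C3-H3b break, and C3-O1 rises to a double bond. Its class: steps of two public data sets, computed anew, in which bonds between the same elements form, break and change their order in the same pattern. The reactant is an oxetane, a saturated four-membered ring of one oxygen and three carbons, with a straight propyl chain on the ring carbon that is not bonded to the oxygen. O1 is the ring oxygen, and its two carbon neighbours are C3 and an unlabelled ring methylene. C3 is a methylene carbon as well: it carries the hydrogens H3a and H3b, and its remaining two bonds run to O1 and to the ring carbon with the propyl chain. The two departing hydrogens therefore sit on one and the same carbon, and they leave it as one molecule: H3a and H3b end up bonded to each other as dihydrogen, the second product. The other ring methylene keeps its hydrogens, and the ring bonds and the propyl chain stay in place. At the saddle point three of the four named atoms, C3, H3a and H3b, form a ring, and C3-O1 lies outside it. The organic product keeps the ring of the reactant, and its drawing gives a defined configuration at the ring carbon with the propyl chain, a detail absent from the drawing of the reactant. What is new in it lies at two atoms: C3 now bears a formal negative charge and O1 a formal positive charge, and a double bond joins them. The geometries come from B3LYP-D3(BJ)/def2-SVP; the barriers, electronic energies in the gas phase, count from the minimum at the reactant end of the path. -2.6 kcal/mol: by so much this step's barrier moves from M06-2X/def2-TZVP, 92.7 kcal/mol, to ωB97M-V/def2-TZVP, 90.1 kcal/mol. Among the 75 steps of its class computed alike the median move is -2.8 kcal/mol; between -3.0 kcal/mol and -2.5 kcal/mol lie eight of ten: this step lies inside that span. A next step of this class computed alike: its barrier at M06-2X/def2-TZVP plus the class's median, give or take 0.3 kcal/mol, is what to expect at ωB97M-V/def2-TZVP: it held in eight of ten or more of these steps. For this step the sum is 89.9 kcal/mol and the barrier at ωB97M-V/def2-TZVP 90.1 kcal/mol: 0.2 kcal/mol apart, within the allowance; with nothing added the two barriers lie 2.6 kcal/mol apart; this step is one of the 75 steps counted.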